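`[Rh+2:4]<-1<-2<-3<-4(<-[n:7]5c(nc6ccccc6c5[C@@](c5ccc(cc5)OC)([OH:3])C)-c5[cH:6]occ5)([O:1]C(C)=[O:5])<-[c]5(C)[c]4([c-]1([c]3([c]52C)C)C)C`

I start with what stays. The quinazoline holds the furan ring at one carbon and the tertiary carbinol at another, and the carbinol keeps its methyl and methoxyphenyl groups on both sides. N7 sits on Rh4 at both ends. Here is the step: `[Rh+2:4]<-1<-2<-3<-4(<-[n:7]5c(nc6ccccc6c5[C@@](c5ccc(cc5)OC)([OH:3])C)-c5[cH:6]occ5)([O:1]C(C)=[O:5])<-[c]5(C)[c]4([c-]1([c]3([c]52C)C)C)C>>[Rh+2:4]<-1<-2<-3<-45(<-[n:7]6c(c7c(nc6-c6cco[c:6]56)cccc7)[C@@](c5ccc(OC)cc5)([OH:3])C)(<-[c]5([c]1([c]4([c]3(C)[c-]52C)C)C)C)<-[O:1]=C(C)[OH:5]`.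

What happens here is a metalation of an aromatic carbon by rhodium, with the proton passed to a bound carboxylate. As drawn, Rh4-C6 and H6-O5 form, and C6-H6 breaks. A neural network potential named OrbMol v2 provided both energies and geometries. Now I read the metal. The ligands of Rh4 at the start include pentamethylcyclopentadienyl and acetate. The drawing leaves it out, but at the start C6 is in contact with Rh4. N7 is on the metal too, and O5 hangs free on the acetate. Three atoms carry the step: C6, H6 and O5. The complex is a cation with one charge, computed without a counterion. Opening the carboxylate chelate comes before this step and is not in the barrier. I keep that boundary in view. The earlier and later steps of the cycle were left out.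

The forecaster saw the drawing, the kind of step and a note on the starting form, and no number, and it took the metal for a cationic, electron-poor centre with N7 as the directing donor and O5 as an internal base ready to hand. It reasoned that the turning of the furan into place had largely been paid for, which left only the passage of H6 to O5 within one compact arrangement of atoms. It judged the hydrogen on C6 fairly acidic, with the furan oxygen beside that carbon, and it took the electron-rich ring to be drawn readily to the cationic metal, and both points argued for an early, easy transfer with strong help from the metal. Against these it weighed the splayed exocyclic bond of the small ring and some crowding from the tertiary carbinol beside N7, though that group lay remote from C6. It also counted on the gas-phase cation keeping charge well stabilised at the saddle point. It settled on a modest barrier, a bond between Rh4 and C6 only slightly longer than in the finished metal-aryl unit, and a C6-H6 bond clearly stretched, with H6 still nearer carbon than O5.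

Now I turn to the calculation. OrbMol v2 imitates ωB97M-V/def2-TZVPD; a small network taught at this level on like steps corrected its electronic energies. Electronic energies contain no zero-point energy, and a hydrogen moves in this step. Numbers mean gas-phase electronic energy, measured from the starting minimum. I find a saddle point 10.7 kcal/mol above the start on this path. The path started from one initial conformer. For the barrier the guess was 10.5 kcal/mol, 0.2 kcal/mol too low. End minus start comes to -0.8 kcal/mol, and the two count as level.

I follow the new metal bond first. Rh4-C6 is 2.47 Å at the outset, 2.16 Å at the top and 1.98 Å at the finish. On Rh4-C6 at the saddle point the forecaster offered 2.18 Å, which is 0.02 Å too long. Then I follow the hydrogen. At the outset C6-H6 is 1.07 Å, at the top 1.34 Å. On C6-H6 at the transition state the forecaster gave 1.33 Å, which is 0.01 Å too short. At the top H6-O5 is 1.27 Å, at the finish 0.98 Å. The guess that H6 would still be nearer carbon than O5 at the top did not hold. At the top the angle C6-H6-O5 comes to 175°. The new metal ring runs from Rh4 through N7, the quinazoline carbon and the furan carbon to C6. The angle N7-Rh4-C6 is 77° at the top and 76° at the finish. I check the other atoms on the metal last. Rh4-N7 passes from 2.22 Å at the outset to 2.29 Å at the top and to 2.32 Å at the finish. Rh4-O1 passes from 2.09 Å at the outset to 2.15 Å at the top and to 2.21 Å at the finish. At the top the angle O1-Rh4-C6 comes to 93°. H3···O1 moves from 1.8 Å at the outset to 1.8 Å at the top and to 2.0 Å at the finish.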